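To the forecaster, the first thought was that this should be an alkyl shift between neighbouring carbons. The reactant `C/[C:9](O)=[C:3](/[OH:8])[CH2:5]C` has the methylene carbon C5 of its ethyl group bonded to C3, which also carries the hydroxyl oxygen O8. In the product `[H]/[O+:8]=[C-:3]\[C:9](C)(O)[CH2:5]C` that same carbon sits on C9, beside a methyl group and a hydroxyl group. The bond C5-C3 breaks and the bond C5-C9 forms. C3 is then left with two neighbours only, C9 and O8.

What would the product end cost? The forecaster reasoned that a carbon with two neighbours should lie high above the doubly bonded reactant. It reasoned that the hydroxyl oxygen on C3 could ease this cost but could not remove it. The barrier was therefore expected to sit somewhat above the energy of the product.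

Where would the transition state lie? The forecaster concluded that the saddle point should look like the product, so it expected a late transition state.

What would the geometry be? The forecaster pictured a bridged arrangement of three centres, with C5 expected to be bound partway to both C3 and C9. It reasoned that the new bond should already be fairly short, while the old bond should be well stretched. The forming distance was expected to be the shorter of the two.

Now the calculation, geometry to begin with. The reacting atoms C3, C5 and C9 form a ring of three atoms at the transition state, and the path runs in one stage. The migrating carbon starts from a C5-C3 distance of 1.50 Å at the reactant end of the path and ends at a C5-C9 distance of 1.54 Å at the product end of the path. Between these ends, C5-C9 at the transition state, 1.97 Å, and C5-C3, 1.96 Å, are about the same.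

How far have the bonds changed at that point? A word on definitions is needed here: the charges are IAO charges and the bond orders are of Wiberg's kind, in the IAO basis, at B3LYP-D3(BJ)/def2-SVP. The calculation gives a bond order of 0.47 for C5-C9 at the transition state and a bond order of 0.43 for C5-C3. In terms of progress, on average the two forming and breaking bonds stand at 54% of their change in bond order. The calculation also gives a synchronicity of 0.91 at the transition state. The two bonds that stay in place are described by a bond order of 1.16 for C3-O8 at the transition state and a bond order of 1.28 for C3-C9.

What happens to the charge on the carbon that is left behind? The calculation gives a charge of 0.08 e on C3 at the reactant end of the path and then a charge of -0.10 e on C3 at the transition state.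

How high is the climb? On the convention for the energies, what follows is electronic energy at ωB97M-V/def2-TZVP on geometries from B3LYP-D3(BJ)/def2-SVP in the gas phase wherever nothing else is named, with each barrier counted from the minimum at the reactant end of the path. The calculation gives a reaction energy of 41.5 kcal/mol in electronic energy between the minima at the two ends of the path at ωB97M-V/def2-TZVP//B3LYP-D3(BJ)/def2-SVP in the gas phase. For the saddle point, on this one geometry the barrier in electronic energy above the minimum at the reactant end of the path in the gas phase comes to 79.5 kcal/mol at B3LYP-D3(BJ)/def2-SVP, 77.0 kcal/mol at M06-2X/def2-TZVP and 76.2 kcal/mol at ωB97M-V/def2-TZVP.

The verdicts can now be taken item by item. On the barrier: the blind forecast of 62.0 kcal/mol for the barrier in electronic energy above the minimum at the reactant end of the path at ωB97M-V/def2-TZVP//B3LYP-D3(BJ)/def2-SVP in the gas phase came out 14.2 kcal/mol too low.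

On the place of the saddle point along the path: the blind forecast that the transition state would be late does not hold: the transition state is central.

On the forming bond: the blind forecast of 1.80 Å for C5-C9 at the transition state came out 0.17 Å too short.

On the breaking bond: the forecast of 2.05 Å for C5-C3 came out 0.09 Å too long, which counts as a hit.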